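Here are the bonds to make and break, with the labels on the reacting atoms: `Clc1cccc(/[CH:5]=[CH:6]/[CH:9]=[CH:8]\[CH:4]=[CH2:7])c1>>Clc1cccc([C@H:5]2[CH2:7][CH:4]=[CH:8][CH:9]=[CH:6]2)c1`. The step drawn here, read from left to right, is a 6 pi electrocyclic ring closure. C7-C5 has to be made, and it is the one new bond between atoms that start out unconnected. Those two atoms stand at opposite ends of a chain of six carbons, which runs C5, C6, C9, C8, C4, C7. The reactant is an open-chain triene: three double bonds in a row, C6-C5, C8-C9 and C7-C4, linked through the single bonds C9-C6 and C4-C8. As drawn, the double bond C6-C5 is trans and the middle double bond C8-C9 is cis, with C6 and C4 on the same side of it. C7 is a bare methylene end with two hydrogens. C5, at the other end, carries one hydrogen and a chlorophenyl ring, with the chlorine meta to the chain. C6, C9, C8 and C4 each carry one hydrogen and nothing else, so the chlorophenyl ring is the one substituent on the chain. As C7-C5 closes, C6-C5 drops to a single bond, C8-C9 drops to a single bond, and C7-C4 drops to a single bond. C9-C6 rises to a double bond, and C4-C8 rises to a double bond. The product has a new six-membered carbon ring, in which C7 is a ring methylene and C5 is a saturated stereocentre bearing the chlorophenyl ring and one hydrogen, drawn as one mirror form. Barriers from the reactant at its lowest located minimum, in electronic energy, in the gas phase, on geometries optimised at B3LYP-D3(BJ)/def2-SVP. 28.1 kcal/mol at B3LYP-D3(BJ)/def2-SVP, 29.2 kcal/mol at ωB97M-V/def2-TZVP: this step's barrier moves by +1.1 kcal/mol between the two. For that change the class's median is +1.8 kcal/mol over 171 steps computed alike; eight of ten lie between +1.0 kcal/mol and +3.1 kcal/mol; this step lies inside that span. A next step of this class computed alike: its barrier at B3LYP-D3(BJ)/def2-SVP plus the class's median, give or take 1.3 kcal/mol, is what to expect at ωB97M-V/def2-TZVP: it held in eight of ten or more of these steps. Held against this step: the sum, 29.9 kcal/mol, lies 0.7 kcal/mol from the barrier at ωB97M-V/def2-TZVP, 29.2 kcal/mol: inside the allowance.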